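On seeing `CC[n:1]1[n:9][c:7](-c2ccccc2)[o:6][c:8]1=O>>CC[N-:1][N+:9]#[C:7]c1ccccc1.O=[C:8]=[O:6]`, the forecaster pictured one ring that would open at two bonds in a single event, and it reasoned that C8 and O6 would leave as carbon dioxide while N1, N9 and C7 would collapse into a dipole. As drawn, from left to right, this step is a loss of carbon dioxide from a 1,3,4-oxadiazol-2(3H)-one to a nitrile imine. The reactant `CC[n:1]1[n:9][c:7](-c2ccccc2)[o:6][c:8]1=O` is a five-membered ring with an ethyl group and a phenyl group as its substituents. Within it, N1 bears the ethyl group, C7 bears the phenyl group and C8 carries the exocyclic oxygen; N9 links N1 to C7, and O6 links C7 to C8. The bonds that break are C7-O6 and N1-C8, and the products are `CC[N-][N+]#Cc1ccccc1` and `O=C=O`.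

The forecaster began its estimate of the barrier with the substituents. The phenyl group on C7 should stabilize the nitrile imine by conjugation and should lower the barrier somewhat. The forecaster judged the ethyl group on N1 to be of weak help to the dipole. The departing fragment should reach the full stabilization of carbon dioxide only once both bonds have gone a good way. The forecaster assumed that both ring bonds had partial double-bond character and would resist stretching. From these points the forecaster inferred one figure for the barrier of the whole step.

The forecaster then turned to the geometry of the saddle point. C7-O6 was expected to be the more advanced bond, since the nitrogen lone pair and the phenyl conjugation should already pull C7 toward its form in the dipole. N1-C8 was expected to trail slightly, because its amide-like character should make it stiffer. The forecaster assumed a mildly uphill reaction with both bonds in mid-course, and it concluded that the transition state would be central.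

Barriers are counted from the minimum at the reactant end of the path; unless something else is named they are given in electronic energy, in the gas phase, at ωB97M-V/def2-TZVP//B3LYP-D3(BJ)/def2-SVP. Between the two ends of the step, the calculation places a reaction energy of 49.0 kcal/mol in electronic energy between the minima at the two ends of the path at ωB97M-V/def2-TZVP//B3LYP-D3(BJ)/def2-SVP in the gas phase. The climb itself comes out as a barrier of 60.1 kcal/mol in electronic energy above the minimum at the reactant end of the path at ωB97M-V/def2-TZVP//B3LYP-D3(BJ)/def2-SVP in the gas phase. The blind forecast of 38.0 kcal/mol for the barrier in electronic energy above the minimum at the reactant end of the path at ωB97M-V/def2-TZVP//B3LYP-D3(BJ)/def2-SVP in the gas phase lies 22.1 kcal/mol under the calculated value.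

Next come the two ring bonds that break. The ring opens the path with a C7-O6 distance of 1.36 Å at the reactant end of the path, and the optimised saddle point has a C7-O6 distance of 2.48 Å at the transition state. The forecast of 2.05 Å for C7-O6 is 0.43 Å shorter than the calculated value. The other breaking bond starts with an N1-C8 distance of 1.37 Å at the reactant end of the path, and the computed structure then shows an N1-C8 distance of 1.66 Å at the transition state. The forecast of 1.95 Å for N1-C8 is 0.29 Å longer than the calculated value.

By bond order is meant the Wiberg bond order in the IAO basis, by charge the IAO charge, at B3LYP-D3(BJ)/def2-SVP. The two breaking bonds come out with a C7-O6 bond order of 0.11 at the transition state and an N1-C8 bond order of 0.63. Inside the two departing fragments, the calculation has a C7-N9 bond order of 2.22, a C8-O6 bond order of 1.58 and an N9-N1 bond order of 1.25. The atoms of the leaving carbon dioxide appear next, the oxygen first: the path shows O6 with a charge of -0.31 e at the reactant end of the path and O6 with a charge of -0.53 e at the transition state. Its carbon partner has C8 with a charge of 0.53 e at the reactant end of the path and C8 with a charge of 0.57 e at the transition state. On the side of the nitrile imine stand N1 with a charge of -0.06 e at the reactant end of the path and N1 with a charge of -0.14 e at the transition state. The phenyl-bearing carbon of that fragment shows C7 with a charge of 0.30 e at the reactant end of the path and C7 with a charge of 0.22 e at the transition state.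

How far have the breaking bonds come? C7-O6 has covered 90% of the way to its product bond order, and N1-C8 has covered 47% of the way to its product bond order. On average the two breaking bonds stand at 68% of their change in bond order, with a synchronicity of 0.68 at the transition state. Along the path the bonds change in one stage, and along the path C7-O6 changes before N1-C8. The blind forecast that the transition state would be central does not hold: this is a late transition state.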